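`C[C:7](=[CH2:6])[C:1](F)=[CH2:4].Fc1c(F)c(F)c(C[CH:2]=[O:8])c(F)c1F`

Start with what sits on the reacting atoms. In the diene, C1 carries a fluorine and C7 carries a methyl group, while C4 and C6 are bare methylene ends. In the aldehyde, C2 carries one hydrogen and a methylene that leads to a pentafluorophenyl ring, and O8 is the carbonyl oxygen. You can see the whole change here: `C[C:7](=[CH2:6])[C:1](F)=[CH2:4].Fc1c(F)c(F)c(C[CH:2]=[O:8])c(F)c1F>>C[C:7]1=[C:1](F)[CH2:4][O:8][C@H:2](Cc2c(F)c(F)c(F)c(F)c2F)[CH2:6]1`. As drawn, from left to right, this step is a hetero-Diels-Alder reaction of a diene with a heterodienophile.

What must change? Two bonds form, C6-C2 and C4-O8, and they close a six-membered ring. C2-O8 drops to a single bond, C1-C4 drops to a single bond, C6-C7 drops to a single bond, and C7-C1 rises to a double bond.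

How high should the barrier be? The forecaster reasoned that the fluorine and the methyl group would leave the diene neither strongly activated nor deactivated. It thought the aryl ring would help the carbonyl a little from one methylene away. The forecaster judged that a carbonyl would be a poorer partner than an alkene. On the energy of the whole step, the forecaster reasoned that two pi bonds would become two sigma bonds and that one of these would be a strong carbon-oxygen bond. The forecaster expected the step to release energy. The release should be smaller than with an all-carbon partner because the carbonyl pi bond would be a strong one to give up.

Now to the calculation. Here the level is ωB97M-V/def2-TZVP//B3LYP-D3(BJ)/def2-SVP in the gas phase, energies are told in electronic energy and a barrier is measured from the separated molecules, save where something else is named. For this saddle point the calculation gives a barrier of 27.1 kcal/mol at ωB97M-V/def2-TZVP//B3LYP-D3(BJ)/def2-SVP in the gas phase, in electronic energy, above the separated molecules. The blind forecast of 31.0 kcal/mol for the barrier in electronic energy above the separated molecules at ωB97M-V/def2-TZVP//B3LYP-D3(BJ)/def2-SVP in the gas phase turned out 3.9 kcal/mol too high.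

What happens as you go from one kind of energy to the next? Count the zero-point energy and you reach a barrier of 28.6 kcal/mol at ωB97M-V/def2-TZVP//B3LYP-D3(BJ)/def2-SVP in the gas phase, in electronic energy with zero-point energy, above the separated molecules. The next rung is enthalpy, with a barrier of 28.0 kcal/mol at ωB97M-V/def2-TZVP//B3LYP-D3(BJ)/def2-SVP in the gas phase, in enthalpy, above the separated molecules. Harmonic free energy brings a barrier of 41.6 kcal/mol at ωB97M-V/def2-TZVP//B3LYP-D3(BJ)/def2-SVP in the gas phase, in free energy (harmonic, 1 atm), above the separated molecules.

The treatment of low modes after Grimme gives each vibration an entropy between that of a harmonic oscillator and that of a free rotor, closer to the rotor the softer the vibration, while zero-point energy and enthalpy stay harmonic. With that treatment you get a barrier of 42.8 kcal/mol at ωB97M-V/def2-TZVP//B3LYP-D3(BJ)/def2-SVP in the gas phase, in free energy (low modes after Grimme, 1 atm), above the separated molecules. Change the standard state and you find a barrier of 39.7 kcal/mol at ωB97M-V/def2-TZVP//B3LYP-D3(BJ)/def2-SVP in the gas phase, in free energy (harmonic, 1 M), above the separated molecules, and with the low-mode treatment a barrier of 40.9 kcal/mol at ωB97M-V/def2-TZVP//B3LYP-D3(BJ)/def2-SVP in the gas phase, in free energy (low modes after Grimme, 1 M), above the separated molecules.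

From where do you count? So far the zero has been the separated molecules. The complex of the two partners offers a second zero, and from there you find a barrier of 30.9 kcal/mol at ωB97M-V/def2-TZVP//B3LYP-D3(BJ)/def2-SVP in the gas phase, in electronic energy, above the complex of the two partners. The low-mode free energy from that same zero is a barrier of 33.6 kcal/mol at ωB97M-V/def2-TZVP//B3LYP-D3(BJ)/def2-SVP in the gas phase, in free energy (low modes after Grimme, 1 atm), above the complex of the two partners. Counted from the complex of the two partners the barrier in electronic energy at B3LYP-D3(BJ)/def2-SVP in the gas phase is 6.6 kcal/mol higher than counted from the separated molecules. The depth of the complex is no sharp number here: in a double-zeta basis close partners borrow each other's basis functions, and that lowers both the complex and the transition state by a few kcal/mol against the separated molecules.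

Where does the step lead? The path comes out at a reaction energy of -22.8 kcal/mol at ωB97M-V/def2-TZVP//B3LYP-D3(BJ)/def2-SVP in the gas phase, in electronic energy, between the minima at the two ends of the path. The geometry method reports a reaction energy of -21.3 kcal/mol at B3LYP-D3(BJ)/def2-SVP in the gas phase, in electronic energy, between the minima at the two ends of the path. The two sides as free molecules show a reaction energy of -28.3 kcal/mol at ωB97M-V/def2-TZVP//B3LYP-D3(BJ)/def2-SVP in the gas phase, in electronic energy, between the separate, relaxed molecules of the two sides. The blind forecast of -20.0 kcal/mol for the reaction energy in electronic energy between the separate, relaxed molecules of the two sides at ωB97M-V/def2-TZVP//B3LYP-D3(BJ)/def2-SVP in the gas phase turned out 8.3 kcal/mol too high.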